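A: Which groups sit next to the metal in this step? `[Ru:4]<-1([Cl])(<-[CH2:1]=[CH:3]1[C@@]1(C)CC[C@]2(O1)C(C)=CC(O2)=O)(<-[C]1N(CCN1c1c(C)cc(C)cc1C)c1c(C)cc(cc1C)C)(=[CH:2]c1ccc(F)cc1)[Cl]>>[Ru:4]1([Cl])(<-[C]2N(c3c(C)cc(C)cc3C)CCN2c2c(cc(cc2C)C)C)([C@H:2]([CH2:1][C@@H:3]1[C@@]1(C)CC[C@@]2(C(C)=CC(O2)=O)O1)c1ccc(cc1)F)[Cl]`

B: The ligands on Ru4 at the start include a dimesityl imidazolidinylidene carbene and two chloride ligands. Alongside them, Ru4 holds C2, the carbene carbon with its fluorophenyl group, and the alkene C1-C3. C1 is a terminal methylene, and C3 carries a methyl-bearing oxolane ring spiro-joined to a methyl butenolide.

A: How does the drawing mark that alkene on the metal?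

B: An arrow marks a ligand atom that lends electrons to the metal, and arrows from neighbouring carbons stand together for one side-on hold.

A: And what happens to these groups?

B: What happens here is the closure of a four-membered ring from a ruthenium carbene and a bound alkene. As drawn, C2-C1 forms; the side-on hold of the alkene gives way to a bond from C3 to Ru4. The fluorophenyl group stays on C2, and the spiro-joined rings stay on C3.

A: What method was used?

B: The energies and structures come from a neural network potential named OrbMol v2; OrbMol v2 was fitted to ωB97M-V/def2-TZVPD, and a small network trained at that level on similar steps corrected energies and geometries alike. All three points were calculated with paired spins, as a singlet.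

A: The forecaster had the drawing, the kind of step, the method and a note on the starting form, but no number. The forecaster reasoned that the dimesityl carbene, a strong donor, stayed opposite the forming ring and pushed electron density toward the metal, while the chlorides moved toward a trans arrangement. It judged closure from an already bound alkene to be easy, with the metal orbitals aligned and the carbene carbon C2 electrophilic. It regarded C1, an unhindered terminal methylene, as the best partner for C2. It placed the cost next to the metal, where C2 and C3 became crowded tetrahedral centres near a mesityl ring and the chlorides, and it counted the lost benzylidene conjugation at C2 as a further charge. It expected a barrier somewhat above that of the simple parent case, a ring product slightly uphill and a moderately early saddle.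

B: The zero is the starting minimum, in gas-phase electronic energy. This step has a barrier that comes to 2.2 kcal/mol. One initial conformer lies behind the barrier. On the barrier the forecaster named 8.0 kcal/mol, which is 5.8 kcal/mol too high.

A: And where does the energy end?

B: The second minimum sits 1.3 kcal/mol below the first. On end minus start the forecaster offered 1.0 kcal/mol, which is 2.3 kcal/mol too high. One barrier of the step, forward or back, lies near the method's error. The electronic energies hold no zero-point energy.

A: How far along is the new bond?

B: At the top of the barrier C2-C1 is 2.06 Å, in the final form 1.61 Å. On C2-C1 in the transition state the forecaster said 2.10 Å, which is 0.04 Å too long. At the top of the barrier Ru4-C3 is 2.14 Å, in the final form 1.97 Å. At the top of the barrier C3-C1 comes to 1.41 Å; it is 1.36 Å in the starting form and 1.55 Å in the final form. Ru4-C2 runs from 1.83 Å in the starting form to 1.86 Å at the top of the barrier and to 1.95 Å in the final form.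

A: What does the new ring of Ru4, C2, C1 and C3 look like?

B: The angle C2-Ru4-C3 reads 96° at the top of the barrier, against 106° in the starting form and 87° in the final form. At the end C1 is within reach of Ru4, a contact that is not drawn. Ru4-C1 passes from 2.26 Å at the top of the barrier to 2.21 Å in the final form.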